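Which bonds have to be made and which broken in `COC(=O)[CH:8]=[N+:9]=[N-:3].CS(=O)(=O)[C:5]#[N:1]>>COC(=O)[C@H:8]1[N:9]=[N:3][N:1]=[C:5]1S(C)(=O)=O`?

As drawn, from left to right, this step is a 1,3-dipolar cycloaddition of a diazo compound to a cyano group.

Two bonds form, C8-C5 and N3-N1, and no bond breaks outright. C8-N9 drops to a single bond. C5-N1, a triple bond on the reactant side, is a double bond on the product side.

What are the two molecules on the reactant side? One is a diazo compound, a methyl ester whose C8 carries one hydrogen and stands at the head of the chain C8, N9, N3. In that chain N9 bears a formal positive charge and N3 a formal negative charge. The other is a nitrile: its cyano group, C5 and N1, stands directly on the sulfur of a methylsulfonyl group, with N1 as the open end.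

What sits at the two carbons that become joined? The methyl ester group sits on C8 and the methylsulfonyl group on C5. N3 and N1 carry no substituent on either side.

What stands on the product side? One molecule, a ring of five atoms in the sequence C8, N9, N3, N1, C5, with three nitrogens in a row and two carbons. The formal charges of N9 and N3 are gone there. C8 carries four single bonds and is drawn as a stereocentre of one configuration.

Both reaction energies are taken between the separate, relaxed molecules of the two sides, the reactant side's energy being taken off the product side's; a single level serves throughout, B3LYP-D3(BJ)/def2-SVP in the gas phase, for geometries and harmonic frequencies too; in this class two molecules become one.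

A correction of +3.3 kcal/mol leads from this step's reaction energy of -14.3 kcal/mol in electronic energy to -11.0 kcal/mol with zero-point energy.

Joining two molecules into one turns part of their free motion into vibrations; each vibration holds zero-point energy even at absolute zero, and the product side carries more of that energy.

Taking every class together, over 22,029 computed steps in which two molecules become one, none larger than 28 non-hydrogen atoms, the corrections have their median at +4.5 kcal/mol; +3.4 kcal/mol to +5.6 kcal/mol holds four in five; without a class to go by, the estimate is the electronic reaction energy plus 4.5 kcal/mol, give or take 1.1 kcal/mol. That margin comes from the classes counted, most of them cycloadditions, and holds less often outside them.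

In this class by itself 63 steps are counted: a median correction of +4.0 kcal/mol, with four in five from +3.2 kcal/mol to +4.6 kcal/mol; this step lies inside that range.

The class's rule gives a further step's reaction energy with zero-point energy as its electronic reaction energy plus 4.0 kcal/mol, give or take 0.8 kcal/mol (how far that range reaches from its median); what the margin covers is the correction's spread, not the error of a reaction energy.

For this step the count of molecules alone leads to -9.8 kcal/mol, the calculation to -11.0 kcal/mol: a gap of 1.2 kcal/mol, outside the count's margin of 1.1 kcal/mol.

By the class's median, -14.3 kcal/mol plus 4.0 kcal/mol, the estimate for this step is -10.3 kcal/mol: a gap of 0.7 kcal/mol to the computed -11.0 kcal/mol, inside the class's margin of 0.8 kcal/mol; on this step the class's rule is the closer of the two.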